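The drawn reactant, `C[C@@H:5]1[C:1](=O)[CH:8]=[C:9]1[N+](=O)[O-]`, holds a ring of four carbon atoms. C1 carries the carbonyl oxygen, C5 the methyl group and a hydrogen, C9 the nitro group, and C8 a hydrogen. C5 is joined to both C1 and C9, and the ring's double bond lies between C8 and C9.

What has to change to reach `C/[CH:5]=[C:9](\[N+](=O)[O-])[CH:8]=[C:1]=O`? There the chain runs from the methyl group through C5, C9 and C8 to C1, which still holds its oxygen. C1-C5 breaks. C1-C8 rises to a double bond, C9-C5 rises to a double bond, and C8-C9 drops to a single bond. The nitro group stays on C9.

As drawn, from left to right, this step is an electrocyclic ring opening of a cyclobutenone to a vinylketene.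

Does anything stand between the two ends as a separate stage? The path runs in one stage.

How long does the breaking bond get at the saddle point? The optimised structures have C1-C5 at 1.57 Å at the reactant end of the path and C1-C5 at 2.07 Å at the transition state.

How far has each bond come there? Here by bond order is meant the Wiberg bond order in the IAO basis, by charge the IAO charge, at B3LYP-D3(BJ)/def2-SVP. C1-C5 has covered 54% of the way to its product bond order at the transition state. The breaking bond shows a bond order of 0.44 for C1-C5. The two bonds bound for double-bond status show a bond order of 1.29 for C1-C8 and a bond order of 1.27 for C9-C5. The ring's drawn double bond shows a bond order of 1.43 for C8-C9.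

Where does this point lie between the two ends? The saddle point is central.

Does either end of the breaking bond take up charge as it stretches? The ring starts out with a charge of 0.38 e on C1 at the reactant end of the path and a charge of -0.15 e on C5. Next to these stand a charge of 0.40 e on C1 at the transition state and a charge of -0.18 e on C5.

How high is the climb to the saddle point? Here the level is B3LYP-D3(BJ)/def2-TZVP//B3LYP-D3(BJ)/def2-SVP in the gas phase, energies are told in electronic energy and a barrier is measured from the minimum at the reactant end of the path, save where something else is named. Across the functionals, the barrier in electronic energy above the minimum at the reactant end of the path in the gas phase, always with the saddle point and the minima on both sides as optimised at B3LYP-D3(BJ)/def2-SVP, comes to 22.0 kcal/mol at B3LYP-D3(BJ)/def2-SVP, 24.9 kcal/mol at M06-2X/def2-TZVP, 26.0 kcal/mol at ωB97M-V/def2-TZVP, 26.3 kcal/mol at ωB97X-D/def2-TZVP and 21.2 kcal/mol at B3LYP-D3(BJ)/def2-TZVP.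

Where does the step end? The path closes with a -9.0 kcal/mol reaction energy at B3LYP-D3(BJ)/def2-TZVP//B3LYP-D3(BJ)/def2-SVP in the gas phase, in electronic energy, between the minima at the two ends of the path.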